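In `C[Se:5]c1ccco1.FC(F)(F)[C:4](=[O:3])[O:8][OH:6]>>C[Se@@:5](c1ccco1)=[O:6].FC(F)(F)[C:4]([OH:3])=[O:8]`, Se5-O6 and H6-O3 have to form, while O6-H6 and O6-O8 have to break. As drawn, from left to right, this step is an oxidation of a selenide to the selenoxide by a peracid. Partner A is `C[Se:5]c1ccco1`, which bears Se5, and partner B is `[O:3]=[C:4]([O:8][OH:6])C(F)(F)F`, which bears O3, C4, O6, H6 and O8.

The drawing can be read closely. Se5 carries a methyl group and a furan ring and holds no oxygen yet. O6 stands between H6 and O8, and O8 is joined to C4, which bears the trifluoromethyl group and O3. So O6 has to pass over to Se5 and H6 has to pass over to O3. In the same step, O8-C4 rises to a double bond and C4-O3 drops to a single bond.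

What has to be known? Which partner supplies electrons as O6 reaches Se5? Does H6 leave O6 in the same movement, or does it wait? How high is the climb, and where does the step end?

Take the electrons. The frontier orbitals of the two partners include the HOMO of partner A at -5.9 eV at B3LYP-D3(BJ)/def2-SVP and the LUMO of partner B at -1.7 eV at B3LYP-D3(BJ)/def2-SVP. The gap from the HOMO of partner B to the LUMO of partner A at B3LYP-D3(BJ)/def2-SVP, 8.3 eV, is larger than the gap from the HOMO of partner A to the LUMO of partner B at B3LYP-D3(BJ)/def2-SVP, 4.2 eV. Orbital energies describe the separate partners, so the charge at the saddle point needs a look of its own. Charges are IAO charges and bond orders are Wiberg bond orders in the IAO basis, at B3LYP-D3(BJ)/def2-SVP. In the calculation, partner A has given up 0.34 e of charge at the transition state.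

What does the saddle point look like? The optimised structure has 2.39 Å for Se5-O6 and 1.85 Å for H6-O3 and 0.99 Å for O6-H6 and 1.71 Å for O6-O8 at the transition state. How far has O6-O8 stretched? The path starts with O6-O8 measuring 1.43 Å at the reactant end of the path and arrives at O6-O8 measuring 1.71 Å at the transition state. And where does H6 stand? Its bond to O6 shows O6-H6 measuring 0.99 Å at the reactant end of the path and O6-H6 measuring 0.99 Å at the transition state.

Lengths alone leave the progress of each bond open, so bond orders come next. O6-O8 has covered 36% of the way to its product bond order, and Se5-O6 has covered 27% of the way to its product bond order. H6-O3 has covered 12% of the way to its product bond order, and O6-H6 has covered -1% of the way to its product bond order. At the transition state, Se5-O6 is further along than O6-H6. As for the sequence, along the path O6-H6 lags behind O6-O8. The transfer of H6 has a sequence of its own: along the path H6-O3 and O6-H6 change together. Along the path the bonds change in one stage. On average the four forming and breaking bonds stand at 19% of their change in bond order at the transition state, and the transition state is early.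

That leaves the energy. Unless something else is named, an energy here is a free energy (harmonic, 1 M) at PBE0-D3(BJ)/def2-SVP on geometries from B3LYP-D3(BJ)/def2-SVP in the gas phase and a barrier is counted from the complex of the two partners. The calculation gives an 11.1 kcal/mol barrier in free energy (harmonic, 1 M) above the complex of the two partners at PBE0-D3(BJ)/def2-SVP//B3LYP-D3(BJ)/def2-SVP in the gas phase. Where does the step end? The path closes with a reaction energy that comes to -37.3 kcal/mol in free energy (harmonic, 1 M) between the minima at the two ends of the path at PBE0-D3(BJ)/def2-SVP//B3LYP-D3(BJ)/def2-SVP in the gas phase.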